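Start with the drawings. The alkene `[CH2:4]=[C:7](C)S(C)(=O)=O` has a methyl group and a methylsulfonyl group on C7, and a plain methylene end at C4. The peracid partner is either `C[C:10](=[O:2])[O:9][OH:5]` or `[O:2]=[C:10]([O:9][OH:5])C(F)(F)F`, which gives the methyl member and the trifluoromethyl member of this pair. The one change is the group on C10. That carbon carries O2 and O9, O9 is joined to O5, and O5 carries H5. The group therefore sits on C10, with O9 standing between it and the oxygen that gets transferred. Reading the two sides of the reaction, O5 has to leave O9 and H5 and bond to both C4 and C7, and H5 ends up on O2.

The forecaster reasoned that the trifluoromethyl group would draw electron density through the carbonyl and leave O5 a much better electrophile. It reasoned that the three fluorines would also weaken O5-O9 and disperse the negative charge on the departing carboxylate fragment. Both effects should point the same way. The forecaster expected the trifluoromethyl member to have the lower barrier and guessed a figure for the gap.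

What follows is electronic energy at ωB97M-V/def2-TZVP on geometries from B3LYP-D3(BJ)/def2-SVP in the gas phase wherever nothing else is named, with each barrier counted from the separated molecules. On which member comes out below the other, the blind forecast that the trifluoromethyl member would have the lower barrier holds: the barrier in electronic energy above the separated molecules at ωB97M-V/def2-TZVP//B3LYP-D3(BJ)/def2-SVP in the gas phase for the methyl member, 25.3 kcal/mol, is higher than that for the trifluoromethyl member, 20.0 kcal/mol. The blind forecast of 5.0 kcal/mol for the gap by which the trifluoromethyl member would lie below the other, both barriers taken in electronic energy above the separated molecules at ωB97M-V/def2-TZVP//B3LYP-D3(BJ)/def2-SVP in the gas phase, came out 0.3 kcal/mol too small, which counts as a hit.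

From one member to the other, the barrier in electronic energy above the separated molecules at ωB97M-V/def2-TZVP//B3LYP-D3(BJ)/def2-SVP in the gas phase of the methyl member lies 5.3 kcal/mol above that of the trifluoromethyl member. Where the step ends, the reaction energy in electronic energy between the separate, relaxed molecules of the two sides at ωB97M-V/def2-TZVP//B3LYP-D3(BJ)/def2-SVP in the gas phase for the trifluoromethyl member, -53.1 kcal/mol, is lower than that for the methyl member, -49.7 kcal/mol.

Now the transition states. The bond orders are of Wiberg's kind, in the IAO basis, at B3LYP-D3(BJ)/def2-SVP. The transition state is early in both members.

O9 sits on C10. The bond to ask about here is O5-O9. O5-O9 at the transition state of the trifluoromethyl member, 1.81 Å, is shorter than that bond at the transition state of the methyl member, 1.86 Å. O5-O9 is further along than H5-O2 at the transition state of the methyl member, and at the transition state of the trifluoromethyl member, O5-O9 is further along than H5-O2.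

O2 is the other oxygen on C10, and it receives H5. H5-O2 at the transition state of the trifluoromethyl member, 1.69 Å, is longer than that bond at the transition state of the methyl member, 1.55 Å. The share of its change in bond order that H5-O2 has made at the transition state of the methyl member, 19%, is larger than that at the transition state of the trifluoromethyl member, 12%. H5 has to come off O5 to get there. The share of its change in bond order that O5-H5 has made at the transition state of the trifluoromethyl member, 8%, is smaller than that at the transition state of the methyl member, 16%. The two members are about the same in the O5-H5 distance, the share of its change in bond order that C4-O5 has made and the share of its change in bond order that O5-O9 has made, all at the transition state.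

Then the alkene carbons, where O5 arrives. C4-O5 at the transition state of the methyl member, 2.04 Å, is shorter than that bond at the transition state of the trifluoromethyl member, 2.09 Å. At the transition state of the methyl member, C4-O5 and C7-O5 are about equally far along, and at the transition state of the trifluoromethyl member, C4-O5 and C7-O5 are about equally far along. The share of its change in bond order that C7-O5 has made at the transition state of the trifluoromethyl member, 28%, is smaller than that at the transition state of the methyl member, 34%.

The remaining distance is the one to the carbon with the sulfonyl group. C7-O5 at the transition state of the trifluoromethyl member, 2.11 Å, is longer than that bond at the transition state of the methyl member, 2.03 Å. Does that distance at the transition state go along with the barrier in this pair?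

In this pair the lower barrier in electronic energy above the separated molecules at ωB97M-V/def2-TZVP//B3LYP-D3(BJ)/def2-SVP in the gas phase goes with the longer C7-O5 distance at the transition state.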